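I start with what is drawn. The bromo member runs as `c1ccc([N-:4][N+:8]#[CH:7])cc1.C[C:5]#[C:3]Br>>C[c:5]1[n:4](-c2ccccc2)[n:8][cH:7][c:3]1Br`. The trifluoromethyl member runs as `c1ccc([N-:4][N+:8]#[CH:7])cc1.C[C:5]#[C:3]C(F)(F)F>>C[c:5]1[n:4](-c2ccccc2)[n:8][cH:7][c:3]1C(F)(F)F`. Both start from `[CH:7]#[N+:8][N-:4]c1ccccc1`, so I read that partner once. N4 carries the phenyl ring, N8 stands between N4 and C7, and C7 carries a hydrogen. The other partner has a triple bond between C3 and C5. C5 carries a methyl group in both members. C3 carries the group that varies: bromine in one member, a trifluoromethyl group in the other. C7-C3 forms and N4-C5 forms. So the varied group sits directly on an atom that gains a bond, and that atom bonds to the hydrogen-bearing C7. The product ring has five atoms: C3, C5, N4, N8 and C7. That much I can commit to from the drawing alone.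

Now the forecast made from these structures. The forecaster reasoned that the trifluoromethyl group would pull the empty orbital of the triple bond down strongly. It reasoned that the triple bond would then bend out of line readily. The forecaster argued that bromine would withdraw density and give some back through its lone pairs. It concluded that the trifluoromethyl member would have the lower barrier, with the bromo member trailing. The forecaster guessed a definite size for that gap.

Unless something else is named, barriers are counted from the separated molecules and given in electronic energy, in the gas phase, at ωB97M-V/def2-TZVP//B3LYP-D3(BJ)/def2-SVP. The blind forecast that the trifluoromethyl member would have the lower barrier holds: the barrier in electronic energy above the separated molecules at ωB97M-V/def2-TZVP//B3LYP-D3(BJ)/def2-SVP in the gas phase for the bromo member, 9.2 kcal/mol, is higher than that for the trifluoromethyl member, 4.8 kcal/mol. Side by side, the barrier in electronic energy above the separated molecules at ωB97M-V/def2-TZVP//B3LYP-D3(BJ)/def2-SVP in the gas phase of the bromo member lies 4.4 kcal/mol above that of the trifluoromethyl member. The blind forecast of 2.0 kcal/mol for the gap by which the trifluoromethyl member would lie below the other, both barriers taken in electronic energy above the separated molecules at ωB97M-V/def2-TZVP//B3LYP-D3(BJ)/def2-SVP in the gas phase, came out 2.4 kcal/mol too small.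

I go to the transition states now, and bond orders are Wiberg bond orders in the IAO basis and charges are IAO charges, at B3LYP-D3(BJ)/def2-SVP. The varied group stands on C3. The next bond to ask about is C7-C3. The two members are about the same in the C7-C3 distance, the charge on C7 and the charge on N4, all at the transition state. Then I take N4-C5, the bond at the methyl end. N4-C5 at the transition state of the bromo member, 2.65 Å, is longer than that bond at the transition state of the trifluoromethyl member, 2.58 Å. Where does each transition state sit on the path? The transition state is early in both members.

Now the atoms of the triple bond, one at a time. C3 bears the varied group, and I want its charge. The charge on C3 at the transition state of the trifluoromethyl member, -0.16 e, is more positive than that at the transition state of the bromo member, -0.22 e. C5 bears the methyl group in both members. The charge on C5 at the transition state of the bromo member, -0.02 e, is more negative than that at the transition state of the trifluoromethyl member, 0.03 e.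

Where does the step end? The reaction energy in electronic energy between the separate, relaxed molecules of the two sides at ωB97M-V/def2-TZVP//B3LYP-D3(BJ)/def2-SVP in the gas phase for the trifluoromethyl member, -114.0 kcal/mol, and that for the bromo member, -113.1 kcal/mol, are about the same. One further pair of barriers remains. The barrier in electronic energy above the separated molecules at B3LYP-D3(BJ)/def2-SVP in the gas phase for the bromo member, 5.7 kcal/mol, is higher than that for the trifluoromethyl member, 1.5 kcal/mol.

Does the charge on C5 at the transition state go along with the barrier here?

In this pair the lower barrier in electronic energy above the separated molecules at ωB97M-V/def2-TZVP//B3LYP-D3(BJ)/def2-SVP in the gas phase goes with the more positive charge on C5 at the transition state.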